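`C[C:8]1(C)[S:4][CH:7]=[CH:9][CH:3]=[C:6]1c1cccc(F)c1`

Two methyl groups sit on C8, the saturated ring carbon, and S4 is bonded to that same carbon. C6, next to C8, carries a phenyl ring with a fluorine on it. C7, on the other side of S4, bears one hydrogen and is joined by a double bond to C9. C3 links C9 to C6 and holds a double bond to C6. What does the drawing commit to? The step as drawn runs `C[C:8]1(C)[S:4][CH:7]=[CH:9][CH:3]=[C:6]1c1cccc(F)c1>>C[C:8](C)=[C:6](c1cccc(F)c1)/[CH:3]=[CH:9]\[CH:7]=[S:4]`. As drawn, from left to right, this step is a six-electron ring opening of a 2H-thiopyran, in which the bond from sulfur to the saturated ring carbon breaks, to an open-chain thiocarbonyl compound with a cis middle double bond.

Take nothing on trust and read the two sides bond by bond. S4-C8 breaks and no new bond forms. S4-C7 rises to a double bond, C8-C6 rises to a double bond and C3-C9 rises to a double bond. C6-C3 drops to a single bond and C9-C7 drops to a single bond.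

What could be said from this before any calculation? The forecaster reasoned that a pericyclic step should pass through a single stage with one transition state and no intermediate. The forecaster argued that the thiocarbonyl group would carry a weak pi bond, and it reasoned that the open form should lie above the ring. It concluded that the transition state should then stand close to the open form and be late. The forecaster thought that a weak carbon-sulfur bond and the two methyl groups should ease the climb, and it expected the aryl conjugation to help as well. It reasoned that an open form above the ring would push the other way.

Now to the calculation: here the level is B3LYP-D3(BJ)/def2-SVP in the gas phase, energies are told in electronic energy and a barrier is measured from the minimum at the reactant end of the path, save where something else is named. Bond orders are Wiberg bond orders in the IAO basis and charges are IAO charges.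

What is left of S4-C8 on the climb? 49% of the way along the stretch of the path in which the bonds change, the electronic energy at B3LYP-D3(BJ)/def2-SVP in the gas phase lies 21.8 kcal/mol above the minimum at the reactant end of the path; S4-C8 measures 2.49 Å (bond order 0.45).

Where does the transition state lie? The transition state comes at 63% of the stretch of the path in which the bonds change. The blind forecast that the transition state would be late holds: judged by how far the bond change has come at the transition state, 73% (under 40% early, over 60% late), the transition state is late; the per cent of the stretch says where it lies on the way, which is another measure.

And does the path pause anywhere on the way? The blind forecast that the path would run in one stage holds: the path has a single stage.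

How high is the crest above the ring? One answer is a barrier of 30.7 kcal/mol at ωB97M-V/def2-TZVP//B3LYP-D3(BJ)/def2-SVP in the gas phase, in electronic energy, above the minimum at the reactant end of the path. The path's own answer is a barrier of 22.6 kcal/mol at B3LYP-D3(BJ)/def2-SVP in the gas phase, in electronic energy, above the minimum at the reactant end of the path. The blind forecast of 29.0 kcal/mol for the barrier in electronic energy above the minimum at the reactant end of the path at B3LYP-D3(BJ)/def2-SVP in the gas phase turned out 6.4 kcal/mol too high.

Next along the path, what remains of S4-C8? 99% of the way along the stretch of the path in which the bonds change, the electronic energy at B3LYP-D3(BJ)/def2-SVP in the gas phase lies 20.9 kcal/mol above the minimum at the reactant end of the path; S4-C8 measures 2.99 Å (bond order 0.08). At 99% of that stretch the path is not yet at its end: the energy there lies 2.3 kcal/mol above the minimum at the product end of the path. The calculation gives an 18.6 kcal/mol reaction energy at B3LYP-D3(BJ)/def2-SVP in the gas phase, in electronic energy, between the minima at the two ends of the path.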